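The one bond to make in `FC(F)c1cn[c:5]([N:4]=[N+:8]=[N-:6])[n:3]c1>>FC(F)c1cn[c:5]2[n:4][n:8][n:6][n:3]2c1` is N3-N6, from the ring nitrogen N3 to the end nitrogen N6 of the azide group, and as drawn no bond has to break outright. C5-N4, a single bond in the starting azide, gains double-bond character in the same step. As drawn, from left to right, this step is an azide-tetrazole ring closure. The azide group hangs on C5, and C5 is bonded directly to N3. The product carries a five-membered ring fused onto the original six-membered ring. The difluoromethyl group stays on its ring carbon and has no part in the bonds that change.

Anyone planning work around this compound has some plain questions. How high is the pass between the two forms? How much energy lies between the two sides of the step? And how far do those figures differ from one level of theory to another? The saddle point and the minima on both sides were optimised at B3LYP-D3(BJ)/def2-SVP, and every other level here is a single point on those geometries.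

What follows is electronic energy at B3LYP-D3(BJ)/def2-SVP in the gas phase wherever nothing else is named, with each barrier counted from the reactant at its lowest located minimum. To get across, the ring closure has to clear a barrier of 25.1 kcal/mol in electronic energy above the reactant at its lowest located minimum at B3LYP-D3(BJ)/def2-SVP in the gas phase. Across the whole step the calculation shows a reaction energy in electronic energy between the separate, relaxed molecules of the two sides at B3LYP-D3(BJ)/def2-SVP in the gas phase that comes to 6.9 kcal/mol.

Take the same functional with another basis set to begin with. That single point puts the pass at a barrier of 22.2 kcal/mol in electronic energy above the reactant at its lowest located minimum at B3LYP-D3(BJ)/6-31G(d)//B3LYP-D3(BJ)/def2-SVP in the gas phase. For the step as a whole it has a reaction energy in electronic energy between the separate, relaxed molecules of the two sides at B3LYP-D3(BJ)/6-31G(d)//B3LYP-D3(BJ)/def2-SVP in the gas phase that comes to 3.6 kcal/mol. Going from B3LYP-D3(BJ)/def2-SVP to B3LYP-D3(BJ)/6-31G(d)//B3LYP-D3(BJ)/def2-SVP, in electronic energy in the gas phase, lowers the barrier, counted from the reactant at its lowest located minimum, by 2.9 kcal/mol.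

Now change functional and basis set at once. What does the pass cost there? The ring closure now faces a barrier of 27.8 kcal/mol in electronic energy above the reactant at its lowest located minimum at M06-2X/def2-TZVP//B3LYP-D3(BJ)/def2-SVP in the gas phase. The two sides of the step are set apart by a reaction energy in electronic energy between the separate, relaxed molecules of the two sides at M06-2X/def2-TZVP//B3LYP-D3(BJ)/def2-SVP in the gas phase that comes to 3.9 kcal/mol. Going from B3LYP-D3(BJ)/def2-SVP to M06-2X/def2-TZVP//B3LYP-D3(BJ)/def2-SVP, in electronic energy in the gas phase, raises the barrier, counted from the reactant at its lowest located minimum, by 2.8 kcal/mol.

One more single point remains on the same structures. Here the pass stands at a barrier of 24.3 kcal/mol in electronic energy above the reactant at its lowest located minimum at ωB97M-V/def2-TZVP//B3LYP-D3(BJ)/def2-SVP in the gas phase. The step as a whole carries a reaction energy in electronic energy between the separate, relaxed molecules of the two sides at ωB97M-V/def2-TZVP//B3LYP-D3(BJ)/def2-SVP in the gas phase that comes to 1.7 kcal/mol. Going from B3LYP-D3(BJ)/def2-SVP to ωB97M-V/def2-TZVP//B3LYP-D3(BJ)/def2-SVP, in electronic energy in the gas phase, moves the barrier, counted from the reactant at its lowest located minimum, by 0.8 kcal/mol, which counts as about the same.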